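For `COC(=O)[c:3]1[n:2][n:11][cH:1][n:7][n:9]1.CO[C:10]#[CH:8]>>COC(=O)[C@:3]12[N:2]=[N:11][C@H:1]([N:7]=[N:9]1)[C:10](OC)=[CH:8]2`, which bonds are made and broken, and how high is the barrier? The step drawn here, read from left to right, is a Diels-Alder reaction of an azine with an alkyne. Two bonds have to be made, C3-C8 and C1-C10, and the drawing shows none broken outright. The azine `COC(=O)[c:3]1[n:2][n:11][cH:1][n:7][n:9]1` is a six-membered ring of two carbon atoms and four nitrogen atoms: C3 and C1 are its carbons, with two nitrogen atoms between them on each side. C3 carries the methyl ester group and C1 a hydrogen. The alkyne `[CH:8]#[C:10]OC` carries a methoxy group on C10 and a hydrogen on C8. In the ring, C3-N2, C3-N9, N7-C1 and N11-C1 drop to single bonds, while N2-N11 and N9-N7 rise to double bonds. C8-C10 drops from a triple to a double bond. The product `CO[C:10]1=[CH:8][C@:3]2(C(=O)OC)[N:9]=[N:7][C@H:1]1[N:11]=[N:2]2` is a bicycle: the bridgeheads C3 and C1 are joined by three bridges of two atoms each, and each bridgehead now has four single bonds.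

On geometries from B3LYP-D3(BJ)/def2-SVP throughout: electronic energies in the gas phase, with barriers from the separated molecules. This step's barrier reads 9.7 kcal/mol at B3LYP-D3(BJ)/def2-SVP and 12.6 kcal/mol at B3LYP-D3(BJ)/def2-TZVP, a move by +2.9 kcal/mol. The moves of 182 steps computed alike in its class have the median +3.0 kcal/mol; eight of ten are found in the span from +2.5 kcal/mol to +4.0 kcal/mol: this step lies inside that span. Take what B3LYP-D3(BJ)/def2-SVP gives for the barrier of a next step computed alike, add the class's median, and the result estimates the B3LYP-D3(BJ)/def2-TZVP barrier within an allowance of 1.0 kcal/mol: it held in eight of ten or more of these steps. This step's own barriers, 9.7 kcal/mol at B3LYP-D3(BJ)/def2-SVP and 12.6 kcal/mol at B3LYP-D3(BJ)/def2-TZVP, differ by 2.9 kcal/mol; with the median added the sum reads 12.7 kcal/mol and misses by 0.1 kcal/mol: within the allowance. This step is one of the 182 steps counted.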